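`N=[C:2]=[CH2:1].C=[CH:5][C:3](C)(N)[OH:8]`

Six reacting atoms form a ring at the saddle point of this step, C1, C2, C5, C3, O8 and H8, and the reaction is `N=[C:2]=[CH2:1].C=[CH:5][C:3](C)(N)[OH:8]>>[H]/N=[C:2](/[CH3:1])[CH:5]=C.C[C:3](N)=[O:8]`. What do the structures say about that ring? In `C=[CH:5][C:3](C)(N)[OH:8]`, C3 carries a methyl group, an amino group, the hydroxyl oxygen O8 and the vinyl group through C5. In `[CH2:1]=[C:2]=N`, C1 is double-bonded to C2, and C2 is double-bonded to nitrogen. Comparing the two sides, H8 has to pass from O8 to C1, and C5 has to pass from C3 to C2. The O8-H8 bond breaks and the C3-C5 bond breaks, while the C1-H8 bond and the C2-C5 bond form. C3-O8 rises to a double bond and C1-C2 drops to a single bond. The two molecules that emerge are `[H]/N=C(/C)C=C` and `CC(N)=O`.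

What has to be known before any energy is trusted? First, where the structures come from. The saddle point and the minima on both sides were optimised at B3LYP-D3(BJ)/def2-SVP, and every other level here is a single-point energy on those geometries. Unless something else is named, an energy here is an electronic energy at B3LYP-D3(BJ)/def2-SVP in the gas phase, and a barrier is counted from the separated molecules.

How high is the step at the level of its geometry? The calculation finds a barrier in electronic energy above the separated molecules at B3LYP-D3(BJ)/def2-SVP in the gas phase that comes to 51.1 kcal/mol. Its two sides are separated by a reaction energy of -40.9 kcal/mol in electronic energy between the separate, relaxed molecules of the two sides at B3LYP-D3(BJ)/def2-SVP in the gas phase.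

Yet a barrier is always a barrier at some level. How far does this number differ at the others, and in which direction? Does the reaction energy differ by as much?

Take B3LYP/def2-SVP next. Its single point yields a barrier in electronic energy above the separated molecules at B3LYP/def2-SVP//B3LYP-D3(BJ)/def2-SVP in the gas phase that comes to 58.1 kcal/mol. For the two sides there is a reaction energy of -41.6 kcal/mol in electronic energy between the separate, relaxed molecules of the two sides at B3LYP/def2-SVP//B3LYP-D3(BJ)/def2-SVP in the gas phase. What is the shift? Going from B3LYP-D3(BJ)/def2-SVP to B3LYP/def2-SVP//B3LYP-D3(BJ)/def2-SVP, in electronic energy in the gas phase, raises the barrier, counted from the separated molecules, by 7.0 kcal/mol.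

What of M06-2X/def2-TZVP? Here the saddle point stands at a barrier in electronic energy above the separated molecules at M06-2X/def2-TZVP//B3LYP-D3(BJ)/def2-SVP in the gas phase that comes to 65.3 kcal/mol. The two sides come with a reaction energy of -35.5 kcal/mol in electronic energy between the separate, relaxed molecules of the two sides at M06-2X/def2-TZVP//B3LYP-D3(BJ)/def2-SVP in the gas phase. The same check applies: going from B3LYP-D3(BJ)/def2-SVP to M06-2X/def2-TZVP//B3LYP-D3(BJ)/def2-SVP, in electronic energy in the gas phase, raises the barrier, counted from the separated molecules, by 14.2 kcal/mol.

And what of ωB97M-V/def2-TZVP? The calculation there has a barrier in electronic energy above the separated molecules at ωB97M-V/def2-TZVP//B3LYP-D3(BJ)/def2-SVP in the gas phase that comes to 64.6 kcal/mol. The two sides come with a reaction energy of -37.3 kcal/mol in electronic energy between the separate, relaxed molecules of the two sides at ωB97M-V/def2-TZVP//B3LYP-D3(BJ)/def2-SVP in the gas phase. And the shift? Going from B3LYP-D3(BJ)/def2-SVP to ωB97M-V/def2-TZVP//B3LYP-D3(BJ)/def2-SVP, in electronic energy in the gas phase, raises the barrier, counted from the separated molecules, by 13.6 kcal/mol.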